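At the reactant end of the path, before any bond has started to change, there are two separate molecules and nothing joins them. The reaction as drawn is `[CH:1]#[N+:9][CH2-:5].CC(C)[C:4]#[C:8]C>>CC(C)[C:4]1=[C:8](C)[CH2:5][N:9]=[CH:1]1`. As drawn, from left to right, this step is a 1,3-dipolar cycloaddition of a nitrile ylide to an alkyne.

Start with the ylide, `[CH:1]#[N+:9][CH2-:5]`. Its three heavy atoms run in a row: C1, N9, C5. C1 carries one hydrogen and a triple bond to N9. N9 bears the formal positive charge and has no hydrogen. C5 is the methylene end, with two hydrogens and the formal negative charge. The ylide carries no substituent beyond those hydrogens.

The alkyne, `CC(C)[C:4]#[C:8]C`, has its triple bond between C4 and C8, and neither of those carbons has a hydrogen. C4 carries an isopropyl group, whose branching carbon is bonded directly to C4 and holds two methyl groups. C8 carries one methyl group. The two ends of the triple bond differ as drawn, and so do the two ends of the ylide.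

Two bonds form in this step. C1-C4 forms between the CH end of the ylide and the alkyne carbon with the isopropyl group. C5-C8 forms between the methylene end and the alkyne carbon with the methyl group. Each new bond joins a carbon of one molecule to a carbon of the other. No bond is drawn as breaking, and N9 keeps its two neighbours.

With both new bonds in place a ring closes. It has five atoms, running C1, C4, C8, C5, N9, and the product is `CC(C)[C:4]1=[C:8](C)[CH2:5][N:9]=[CH:1]1`. In that ring C4-C8 is drawn as a double bond, where the alkyne has a triple bond. N9 is drawn with a double bond to C1 and a single bond to C5, which is now a ring methylene with its two hydrogens. The product carries no formal charge. C1 keeps its hydrogen and is bonded to C4 and N9. The isopropyl group stays on C4 and the methyl group stays on C8, so the two substituents stand on neighbouring ring carbons.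

Counted from the complex of the two partners, the energies are electronic, at B3LYP-D3(BJ)/def2-SVP in the gas phase; how far a bond has come is measured by the share made of its change in Wiberg bond order from end to end of the path. The barrier comes to 14.8 kcal/mol, the reaction energy to -83.3 kcal/mol. The saddle point in numbers: C1-C4 2.45 Å (bond order 0.21) and C5-C8 2.44 Å (bond order 0.21). At the saddle point the two forming bonds have come 20% of their way on the mean; its class, 207 steps computed alike, has a median of 19%, with eight of ten from 16% to 20%: this step lies at the upper edge of that span, within a point of its end. These steps split at their median reaction energy, -86.8 kcal/mol: the more downhill half has its saddle points at a median of 18%, the other half at 19%: within a point of each other: in this class the two halves do not part; this step is of the less downhill half. Its class beside two others computed alike, in the order of their median reaction energies; each gives that median and the median of how far the bonds have come at the saddle points: this step's class, 207 steps: -86.8 kcal/mol, 19%; a six-electron ring closure of a dienylketene to a cyclohexa-2,4-dienone, 176 steps: -29.4 kcal/mol, 26%; a loss of carbon dioxide from a 1,3,4-oxathiazol-2-one to a nitrile sulfide, 237 steps: +8.3 kcal/mol, 62%. On a next step of this step's class allow for 3 points to either side of the class's median: eight of ten or more of its steps lie within that.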